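B: How high is the barrier of this step: `[C@@]1(O)([C@@H:3]([CH:6]=[C:9](C(C)C)c2c1cc(c(C)c2)OC)O)C.c1cccc2c1C([N:4](C2=O)[O:1])=O>>O(C)c1cc2[C@](C)([C:3](O)[CH:6]=[C:9](c2cc1C)C(C)C)O.O=C1c2ccccc2C([N:4]1[OH:1])=O`?

A: Read left to right, the step is a hydrogen atom transfer to the phthalimide N-oxyl radical.

B: Which bonds must change, reading only the drawing?

A: C3-H3 breaks and H3-O1 forms. The hydrogen H3 is shared between a carbon and an oxygen at the transition state.

B: What stands on C3 in the substrate?

A: A hydroxyl group, H3, C6, and a ring carbon bearing a methyl group and another hydroxyl group. C6 is doubly bonded to C9, and C9 carries an isopropyl group and the benzene ring with its methoxy and methyl groups. The carbon ring holding these atoms has six members.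

B: And the partner?

A: In the phthalimide oxyl, O1 is bonded to N4, and N4 stands between two carbonyl groups. That imide ring has five atoms, and a benzene ring is fused to it.

B: What do the two sides look like once the hydrogen has moved?

A: In the product `c1(OC)cc2[C@@](C)(O)[C:3](O)[CH:6]=[C:9](C(C)C)c2cc1C`, C3 bears its hydroxyl group, no hydrogen, and an unpaired electron. In the product `c12C([N:4]([OH:1])C(=O)c2cccc1)=O`, O1 bears the former H3.

B: How long are the two bonds to H3 in the transition structure?

A: The saddle point shows lengths of 1.36 Å for H3-O1 and 1.24 Å for C3-H3 at the saddle point. Beside these values stand C3-H3 measuring 1.10 Å at the path's start and H3-O1 measuring 0.98 Å at the path's end.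

B: The drawing shows C6-C3, C9-C6 and N4-O1 with the same bond lines on both sides. Do their lengths stay put?

A: For the first of them, the computation returns C6-C3 of length 1.50 Å in the path's first minimum, C6-C3 measuring 1.47 Å in the transition structure and C6-C3 measuring 1.37 Å at the path's end. The double bond of the drawing shows C9-C6 measuring 1.33 Å at the path's start, C9-C6 measuring 1.34 Å at the saddle and C9-C6 measuring 1.40 Å at the product end of the path. On the partner there is N4-O1 measuring 1.25 Å at the start of the path, N4-O1 measuring 1.31 Å at the saddle point and N4-O1 measuring 1.36 Å at the product end.

B: Now the energies. What is their basis?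

A: For the energies, barriers are counted from the complex of the two partners, in gas-phase electronic energy. The neural network potential OrbMol v2 produced both energies and geometries. The potential mimics ωB97M-V with def2-TZVPD. A small network taught on related steps at the potential's target DFT level corrected each electronic energy.

B: How high, then?

A: The step carries an activation barrier of 17.6 kcal/mol. One arrangement and conformer of the partners was followed, and a lower one is not ruled out.

B: And where does it finish?

A: Its balance is an energy of reaction of -9.3 kcal/mol from one end of the path to the other, with the products still together as one complex. Zero-point energy is missing from the electronic energies, while a hydrogen moves in this step. Not drawn is a hydrogen bond at the end, from the former H3 to a hydroxyl oxygen (two bonds from C3). The drawing leaves out a hydrogen bond from a hydroxyl hydrogen that stays on its atom to a carbonyl oxygen (two bonds from N4), present at all three points.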